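`FC(F)(F)C(F)(F)[C:5](/[CH:9]=[CH:4]\[CH:8]=[CH2:6])=[O:7]`

Which bonds have to be made and broken, starting at C6-O7, when `FC(F)(F)C(F)(F)[C:5](/[CH:9]=[CH:4]\[CH:8]=[CH2:6])=[O:7]>>FC(F)(F)C(F)(F)[C:5]1=[CH:9][CH:4]=[CH:8][CH2:6][O:7]1` is read from left to right?

The step drawn here, read from left to right, is a 6 pi electrocyclic ring closure.

Start with the one bond that is truly new: C6-O7 forms, joining the carbonyl oxygen to the methylene end of the chain. No bond breaks in this step, as drawn. The other five bonds on the list keep their atoms joined and change only in order. C5-O7 drops to a single bond. C4-C9 drops to a single bond as well, and so does C6-C8. In exchange, C9-C5 rises to a double bond and C8-C4 rises to a double bond.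

Now look at the molecule that carries these changes. The reactant is an open-chain ketone, and its reacting atoms run O7, C5, C9, C4, C8, C6. Double and single bonds alternate along that chain: C5-O7, C4-C9 and C6-C8 are the three double bonds, while C9-C5 and C8-C4 are the single bonds between them. The double bond between C9 and C4 is drawn cis, with C5 and C8 on the same side of it. That places O7 and C6, the two ends of the chain, on the same side too.

Next, see what each atom bears. C5 is the carbonyl carbon, and it holds the pentafluoroethyl group. C9, C4 and C8 each hold one hydrogen, and C6 holds two.

The product is a six-membered ring containing one oxygen. In it, O7 is an ether oxygen bridging C5 and C6, and C6 is a saturated ring carbon with its two hydrogens. C5 is now a ring carbon of a double bond, still holding the pentafluoroethyl group.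

Counted from the reactant at its lowest located minimum; in this class one molecule passes through the saddle point; all at B3LYP-D3(BJ)/def2-SVP, geometries and harmonic frequencies too, as an ideal gas at 298.15 K and 1 atm.

The Gibbs free energy of activation is the electronic barrier plus the changes in zero-point energy and thermal enthalpy, plus the entropy term, which is minus the temperature times the change in entropy.

A correction of +1.3 kcal/mol leads from 20.6 kcal/mol in electronic energy to 21.9 kcal/mol in free energy.

One molecule keeps its translation and nearly all its rotation: the entropy term alone comes to +2.1 kcal/mol.

173 reactions counted for the class: a median correction of +0.8 kcal/mol, four in five between 0.0 kcal/mol and +1.3 kcal/mol; here it lies at the upper end of that range.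

Adding 0.8 kcal/mol to the electronic barrier of each of these reactions gave the one in free energy to within 0.8 kcal/mol in at least four cases in five: the margin to keep.

This reaction's own sum, 21.4 kcal/mol, misses the computed 21.9 kcal/mol by 0.5 kcal/mol: inside the margin.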